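On seeing `C[C:5](N)([CH2:7]O)[CH2:6][CH:9]=O`, the forecaster pictured a single four-centre rearrangement. What can be read off the drawing itself? C5 carries a methyl group, an amino group, the hydroxymethyl carbon C7 and the methylene carbon C6, and C6 is joined to the aldehyde carbon C9. The products are `C[C:5](N)=[CH2:6]` and `O=[CH:9][CH2:7]O`. C7-C9 forms, C5-C7 breaks, C6-C9 breaks, and C5-C6 rises to a double bond. The reacting atoms make a ring of four atoms at the transition state.

The forecaster reasoned that orbital overlap in such a four-membered array should be poor. It reasoned that two carbon-carbon sigma bonds would have to be given up before the new sigma bond and the new pi bond could pay anything back. The climb was therefore expected to be costly. The forecaster thought that the amino group on C5 could feed density into the carbon that gives up C7, and that the carbonyl oxygen on C9 could take up density as C7 approaches. These effects should bring the cost down somewhat, the forecaster argued, but the geometry would still demand the stretching of both sigma bonds. Both breaking bonds were expected to be stretched beyond their resting lengths without being severed. The forecaster expected C5-C7 to be the longer of the two, since the amino group should steady a developing positive character at C5. The saddle point should sit midway between the two ends, in the forecaster's view.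

What has to be known before any of this can be weighed? The resting lengths come to hand at once: the optimised structure has C5-C7 measuring 1.55 Å at the reactant end of the path and C6-C9 measuring 1.50 Å. How long is the bond from the quaternary carbon to the migrating carbon at the saddle point? The calculation finds C5-C7 measuring 2.52 Å at the transition state. On that distance, the forecast of 2.25 Å for C5-C7 is 0.27 Å shorter than the calculated value. And the bond from the methylene carbon to the aldehyde carbon? The same geometry shows C6-C9 measuring 1.55 Å. The forecast of 2.10 Å for C6-C9 is 0.55 Å longer than the calculated value.

How high is the climb? A convention is needed here: energies are given in electronic energy at B3LYP-D3(BJ)/def2-SVP in the gas phase, unless something else is named, and a barrier is counted from the minimum at the reactant end of the path. Computed in this way, the step has a barrier in electronic energy above the minimum at the reactant end of the path at B3LYP-D3(BJ)/def2-SVP in the gas phase that comes to 57.3 kcal/mol. For the height, the blind forecast of 58.0 kcal/mol for the barrier in electronic energy above the minimum at the reactant end of the path at B3LYP-D3(BJ)/def2-SVP in the gas phase lies 0.7 kcal/mol over the calculated value and counts as a hit.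

Where along the change in bonding does the saddle point stand? That question needs definitions: charges are IAO charges and bond orders are Wiberg bond orders in the IAO basis. Bond by bond, C5-C7 stands at 79% of its change in bond order at the transition state, C7-C9 stands at 48% of its change in bond order, and C6-C9 stands at 12% of its change in bond order. On average the three forming and breaking bonds stand at 46% of their change in bond order. As to its place on the path, the blind forecast that the transition state would be central holds: the transition state is central. This step's barrier is better taken from ωB97M-V/def2-TZVP, which on the same geometries gives 64.8 kcal/mol.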